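Start with the drawn structures. The first partner, `C[C:8](=[O:7])O`, has a carbonyl carbon C8 that carries a methyl group, a hydroxyl group and the doubly bonded oxygen O7. The second, `C[N:5](N)[C:1](=O)O`, has a carboxyl carbon C1 with its own carbonyl oxygen and hydroxyl group, joined to the nitrogen N5. N5 in turn bears a methyl group and an amino group. In the product `C[N:5](N)[C:8](C)(O)[O:7][C:1](=O)O` the nitrogen has moved. N5-C8 forms, C1-O7 forms, and N5-C1 breaks. C8-O7 drops to a single bond. C8 ends up with four single bonds: to methyl, hydroxyl, N5 and O7. The oxygen O7 now bridges C8 and C1. The four reacting atoms N5, C8, O7 and C1 make up a ring of four atoms at the transition state.

What would one make of this from the drawings alone? The forecaster reasoned that the lone pair on O7 would attack C1 and make it pyramidal while the nitrogen was still attached. It therefore expected the oxygen to bond to C1 ahead of the nitrogen's departure, and it expected the nitrogen to swing over to C8 afterwards. To the forecaster this amounted to two stages under a single barrier. The forecaster judged the product to be the costlier side, since one carbonyl group and the other's link to nitrogen would be given up. From that it expected a late transition state. For a neutral exchange of several bonds through a compact ring, the forecaster thought the climb would be demanding but named a figure of its own for it.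

Now the path itself. Two conventions are needed: barriers are counted from the complex of the two partners; unless something else is named they are given in electronic energy, in the gas phase, at B3LYP-D3(BJ)/def2-SVP. Also, by bond order is meant the Wiberg bond order in the IAO basis, by charge the IAO charge.

Look at the three changing bonds near the reactant end of the stretch, where the old bond to nitrogen can be set beside the two new contacts: at 1% of the stretch of the path in which the bonds change the electronic energy at B3LYP-D3(BJ)/def2-SVP in the gas phase is 24.6 kcal/mol above the complex of the two partners, with N5-C8 at 2.34 Å (bond order 0.05), C1-O7 at 2.41 Å (0.02), N5-C1 at 1.38 Å (1.10).

The next thing to look at is the middle of the stretch, where the same three bonds of the ring can be compared side by side: at 49% of that stretch the energy is 54.8 kcal/mol, with N5-C8 at 1.65 Å (bond order 0.71), C1-O7 at 1.68 Å (0.56), N5-C1 at 1.62 Å (0.67).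

Where does the top of the hill sit among these points? In the calculation, the transition state lies at 41% of the stretch of the path in which the bonds change. The blind forecast that the transition state would be late does not hold: judged by how far the bond changes have come, the transition state is central.

How are the two new bonds placed there? At that geometry, N5-C8 is further along than C1-O7 at the transition state. The guess that the nitrogen would swing over to C8 after the oxygen had bonded to C1 does not hold. For the pair at C1, at the transition state, N5-C1 and C1-O7 are about equally far along.

Turning to the sequence at C1: the blind forecast that C1-O7 would change before N5-C1 along the path has the numbers leaning for it: the changes in bond order by the middle of the stretch put C1-O7 ahead, though not by enough on every measure for a firm call. As for the overall shape of the path, the forecast that the path would run in two stages does not hold: along the path the bonds change in one stage.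

That leaves the height. The path tops out with a 56.8 kcal/mol barrier in electronic energy above the complex of the two partners at B3LYP-D3(BJ)/def2-SVP in the gas phase. A single-point check on the same geometries yields a 53.3 kcal/mol barrier in electronic energy above the complex of the two partners at ωB97M-V/def2-TZVP//B3LYP-D3(BJ)/def2-SVP in the gas phase. On the size of the climb, the blind forecast of 38.0 kcal/mol for the barrier in electronic energy above the complex of the two partners at B3LYP-D3(BJ)/def2-SVP in the gas phase lies 18.8 kcal/mol under the calculated value.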